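`N#Cc1ccc([C:8]#[N+:6][CH2-:2])cc1.Fc1cc(F)cc([C:4]#[N:3])c1`

Look at C8-C4 and C2-N3, the two bonds that have to be made in this reaction: `N#Cc1ccc([C:8]#[N+:6][CH2-:2])cc1.Fc1cc(F)cc([C:4]#[N:3])c1>>N#Cc1ccc([C:8]2=[N:6][CH2:2][N:3]=[C:4]2c2cc(F)cc(F)c2)cc1`. As drawn, from left to right, this step is a 1,3-dipolar cycloaddition of a nitrile ylide to a cyano group. What does the left-hand molecule bring? It brings a chain of three atoms, C8, N6 and C2. C8 carries a benzene ring with a second cyano group in the para position, and a triple bond ties C8 to N6. N6 bears the formal positive charge, and its neighbour C2 is a methylene end with the formal negative charge. And the partner? It is a benzonitrile: its benzene ring holds two fluorine atoms, both meta to the ring carbon that carries the reacting cyano group, with C4 triple-bonded to N3. How do the two molecules join? C8-C4 links carbon to carbon, and C2-N3 links the methylene carbon to nitrogen. Is any bond cut? You will find none drawn as broken. C4-N3 is triple on the left and double on the right, and the carbon-nitrogen triple bond of the ylide is also drawn double in the product. What do you get? You get a new five-membered ring of C8, N6, C2, N3 and C4, with both formal charges gone. C2 now stands as a methylene group between two nitrogens, C4 bears the difluorophenyl ring, and C8 bears the cyanophenyl ring. Electronic energies in the gas phase, barriers from the separated molecules; both levels on geometries from B3LYP-D3(BJ)/def2-SVP. +2.7 kcal/mol: by so much this step's barrier moves from B3LYP-D3(BJ)/def2-SVP, 3.1 kcal/mol, to ωB97M-V/def2-TZVP, 5.8 kcal/mol. The class's own record, 34 steps computed alike: a median move of +2.5 kcal/mol, eight of ten from +1.9 kcal/mol to +3.0 kcal/mol: this step lies inside that span. The barrier at ωB97M-V/def2-TZVP of a next step computed alike is estimated by its barrier at B3LYP-D3(BJ)/def2-SVP with the class's median added, give or take 0.6 kcal/mol: it held in eight of ten or more of these steps. Taken as it is, this step's barrier at B3LYP-D3(BJ)/def2-SVP misses the one at ωB97M-V/def2-TZVP by 2.7 kcal/mol; adding the median gives 5.6 kcal/mol and leaves 0.2 kcal/mol: within the allowance. None of the 34 steps counted is this step.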